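Before I trust a barrier, I want to see what is on the reacting atoms. The reaction as drawn is `C[C:5]#[CH:1].CCC[S:4][OH:8]>>CCC[S@@:4](/[CH:1]=[CH:5]/C)=[O:8]`.

Start with the alkyne. C1 is the end carbon and carries a hydrogen, and C5 carries the methyl group. On the other partner, S4 carries a straight propyl chain and O8, and O8 carries H8, the acidic-looking hydrogen of the molecule.

Now read across the arrow. The sulfur lands on C1, the carbon with the hydrogen, and H8 lands on C5, the carbon with the methyl group. C5-H8 and C1-S4 are the new bonds, and O8-H8 breaks. The triple bond of the alkyne is drawn as a carbon-carbon double bond in the product, and the oxygen stays on sulfur, now drawn with a double bond. The propyl chain stays where it was.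

The step drawn here, read from left to right, is a syn addition of a sulfenic acid to an alkyne over five centres, giving the vinyl sulfoxide.

The drawing says nothing about energy, and that leaves two questions for a chemist deciding whether to trust a number. How high is the barrier for this one saddle point? And how much does that figure move if the structures stay put and only the method for the energy is swapped?

Some terms are needed for the answer. The setting, unless another is named: electronic energy, ωB97M-V/def2-TZVP//B3LYP-D3(BJ)/def2-SVP, the gas phase, with a barrier measured from the separated molecules.

In those terms, the step faces a barrier that comes to 17.2 kcal/mol in electronic energy above the separated molecules at ωB97M-V/def2-TZVP//B3LYP-D3(BJ)/def2-SVP in the gas phase.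

Now hold the structures still and go through the methods. Keeping the structures of the saddle point and of the minima on both sides as B3LYP-D3(BJ)/def2-SVP gave them, the barrier in electronic energy above the separated molecules in the gas phase is 11.8 kcal/mol at B3LYP-D3(BJ)/def2-SVP, 13.0 kcal/mol at B3LYP-D3(BJ)/def2-TZVP, 9.1 kcal/mol at PBE0-D3(BJ)/def2-SVP, 16.7 kcal/mol at ωB97X-D/def2-TZVP and 17.2 kcal/mol at ωB97M-V/def2-TZVP.

Take the method that supplied the geometries as the reference point. Keep the functional and change the basis set, and from B3LYP-D3(BJ)/def2-SVP to B3LYP-D3(BJ)/def2-TZVP//B3LYP-D3(BJ)/def2-SVP the barrier, counted from the separated molecules, rises by 1.2 kcal/mol; both barriers are in electronic energy in the gas phase. Swap the functional and keep the basis set, and from B3LYP-D3(BJ)/def2-SVP to PBE0-D3(BJ)/def2-SVP//B3LYP-D3(BJ)/def2-SVP the barrier, counted from the separated molecules, falls by 2.7 kcal/mol; both barriers are in electronic energy in the gas phase. Swap both, and from B3LYP-D3(BJ)/def2-SVP to ωB97X-D/def2-TZVP//B3LYP-D3(BJ)/def2-SVP the barrier, counted from the separated molecules, rises by 4.9 kcal/mol; both barriers are in electronic energy in the gas phase.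

That leaves the far side of the barrier, where the vinyl sulfoxide stands.

The step has a reaction energy that comes to -16.7 kcal/mol in electronic energy between the minima at the two ends of the path at B3LYP-D3(BJ)/def2-SVP in the gas phase.

It also has a reaction energy that comes to -23.7 kcal/mol in electronic energy between the minima at the two ends of the path at ωB97M-V/def2-TZVP//B3LYP-D3(BJ)/def2-SVP in the gas phase.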